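Student: How close can someone come to this barrier and this transition state from the drawing alone?

Tutor: Let us start with what the forecaster could see, and what not. It could see the structures, the bonds that change, the level, the medium and what was asked. It could see no number of the calculation. Here is the step it had before it: `O=C[C:4]([O:9][CH2:7][CH:6]=[CH2:5])=[CH2:3]>>O=C[C:4](=[O:9])[CH2:3][CH2:5][CH:6]=[CH2:7]`.

The step drawn here, read from left to right, is a Claisen-type [3,3]-sigmatropic rearrangement of an allyl vinyl or allyl aryl ether, sulfide or amine.

Read the left side slowly. C4 carries a formyl group and the ether oxygen O9, and it has a double bond to the methylene end C3. O9 is joined to C7, and C7 is joined to C6, which has a double bond to the terminal carbon C5. Counting C3, C4, O9, C7, C6 and C5 gives a chain of six atoms with C3 and C5 at its ends. Now compare the right side. C3-C5 forms and O9-C7 breaks. C4-O9 rises to a double bond, and C3-C4 drops to a single bond. C7-C6 rises to a double bond, and C6-C5 drops to a single bond. The formyl group now stands next to a ketone carbonyl at C4.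

What could be made of that with no numbers at hand? The forecaster reasoned that partial negative charge would build on the oxygen-bearing fragment as the allyl unit departed with partial positive character. It reasoned that the formyl group should help hold that charge. The forecaster argued that the adjacent carbonyl groups of the product would keep the step clearly exothermic, but that reason is mistaken: what drives such a rearrangement is the new C=O bond, not its place beside another carbonyl. The forecaster concluded that the formyl group should bring the barrier somewhat below that of the same ether without it.

Then came the geometry. The forecaster expected O9-C7 to be already well stretched at the transition state. It expected C3-C5 to be still long. The forecaster reasoned that the allyl fragment would acquire cationic character before the new bond tightened. The forecaster argued that an exothermic step with its breaking end advanced and its forming end lagging would be neither clearly early nor late. The forecaster concluded that the transition state would be central.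

Now we can turn to the calculation, and energies come first. For what follows, barriers are counted from the reactant at its lowest located minimum; unless something else is named they are given in electronic energy, in the gas phase, at ωB97M-V/def2-TZVP//B3LYP-D3(BJ)/def2-SVP. For the two ends of the step, the calculation has a reaction energy in electronic energy between the separate, relaxed molecules of the two sides at ωB97M-V/def2-TZVP//B3LYP-D3(BJ)/def2-SVP in the gas phase that comes to -16.0 kcal/mol.

How far does the surrounding medium move the barrier? Take acetonitrile. Going from the gas phase to the SMD (solvation model based on density) continuum model of acetonitrile at B3LYP-D3(BJ)/def2-SVP, in electronic energy, lowers the barrier, counted from the reactant at its lowest located minimum, by 1.7 kcal/mol. Now take toluene. Going from the gas phase to the SMD (solvation model based on density) continuum model of toluene at B3LYP-D3(BJ)/def2-SVP, in electronic energy, lowers the barrier, counted from the reactant at its lowest located minimum, by 1.2 kcal/mol.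

And how high is the barrier itself? On the geometries optimised at B3LYP-D3(BJ)/def2-SVP, the saddle point's and those of the minima on both sides, the barrier in electronic energy above the reactant at its lowest located minimum in the gas phase comes to 26.4 kcal/mol at B3LYP-D3(BJ)/def2-SVP, 30.5 kcal/mol at M06-2X/6-31G(d), 28.7 kcal/mol at PBE0-D3(BJ)/def2-SVP, 30.0 kcal/mol at ωB97X-D/6-311+G(d,p) and 30.6 kcal/mol at ωB97M-V/def2-TZVP. The blind forecast of 27.0 kcal/mol for the barrier in electronic energy above the reactant at its lowest located minimum at ωB97M-V/def2-TZVP//B3LYP-D3(BJ)/def2-SVP in the gas phase was 3.6 kcal/mol too low.

Next we can look at the geometry, one bond at a time. The product has C3-C5 measuring 1.55 Å at the product end of the path, and the saddle point has C3-C5 measuring 2.27 Å at the transition state. The forecast of 2.25 Å for C3-C5 was 0.02 Å too short, which counts as a hit.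

The carbon-oxygen bond comes next. The reactant has O9-C7 measuring 1.43 Å at the reactant end of the path, and the saddle point has O9-C7 measuring 1.88 Å at the transition state. The forecast of 1.93 Å for O9-C7 was 0.05 Å too long, which counts as a hit.

That leaves the look of the transition state, and for it we need bond orders. Here, the bond orders are of Wiberg's kind, in the IAO basis and the charges are IAO charges, at B3LYP-D3(BJ)/def2-SVP. The saddle point carries a bond order of 0.34 for C3-C5 at the transition state and a bond order of 0.48 for O9-C7. Around the ring stand a bond order of 1.33 for C4-O9 and a bond order of 1.46 for C3-C4. Further round come a bond order of 1.36 for C7-C6 and a bond order of 1.54 for C6-C5.

Set against the two ends of the path, C3-C5 stands at 34% of its change in bond order, and O9-C7 stands at 48% of its change in bond order. On average the two forming and breaking bonds stand at 41% of their change in bond order. The calculation also gives a synchronicity of 0.83 at the transition state. The path has a single stage. The blind forecast that the transition state would be central holds: this is a central transition state.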